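`Fc1ccc([CH2:10]/[CH:8]=[CH:7]\[CH:2]=[CH:3]/[CH:4]=[CH2:6])cc1>>Fc1ccc(/[CH:10]=[CH:8]/[CH:7]=[CH:2]\[CH:3]=[CH:4]/[CH3:6])cc1`

`C1CC([CH2:10]/[CH:8]=[CH:7]\[CH:2]=[CH:3]/[CH:4]=[CH2:6])C1>>C1CC(/[CH:10]=[CH:8]/[CH:7]=[CH:2]\[CH:3]=[CH:4]/[CH3:6])C1`

As drawn, from left to right, either reaction is a [1,7]-sigmatropic hydrogen shift.

Same in both: an open chain of seven carbons, running C10, C8, C7, C2, C3, C4, C6. In each reactant, C8-C7, C2-C3 and C4-C6 are the three double bonds, C6 is a bare methylene end, and C10 is a saturated carbon holding two hydrogens, one of them H10. H10 is the atom that travels from one end of the chain to the other: C10-H10 breaks and H10-C6 forms. The double bonds shift along the chain as well. C10-C8, C7-C2 and C3-C4 each rise to a double bond, while C8-C7, C2-C3 and C4-C6 each drop to a single bond.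

The one group changed sits on C10, so directly on a reacting atom, the carbon that gives up H10. In the 4-fluorophenyl member it is a benzene ring joined to C10 through one ring carbon, with fluorine on the ring carbon opposite. In the cyclobutyl member it is a saturated four-membered carbon ring, also joined to C10 through one ring carbon. Products: each is a triene with a methyl end at C6, and C10 is now a doubly bonded carbon holding one hydrogen and the group.

No lower barrier is named where the two lie within 1.0 kcal/mol; both members' barriers are counted from the reactant at its lowest located minimum; the energies at both levels rest on the geometries optimised at B3LYP-D3(BJ)/def2-SVP; every barrier below is an electronic energy in the gas phase. For the 4-fluorophenyl member the barrier at B3LYP/def2-SVP is 20.8 kcal/mol, for the cyclobutyl member it is 23.0 kcal/mol; the 4-fluorophenyl member's is the lower by 2.2 kcal/mol. At B3LYP-D3(BJ)/def2-SVP one finds a barrier of 18.2 kcal/mol for the 4-fluorophenyl member and of 20.7 kcal/mol for the cyclobutyl member: the two lie 2.5 kcal/mol apart, and the 4-fluorophenyl member has the lower barrier. With the change of level the 4-fluorophenyl member's barrier moves by -2.6 kcal/mol and the cyclobutyl member's by -2.3 kcal/mol; taken as the cyclobutyl member's barrier less the 4-fluorophenyl member's, the gap is +2.2 kcal/mol at B3LYP/def2-SVP and +2.5 kcal/mol at B3LYP-D3(BJ)/def2-SVP, a move of 0.3 kcal/mol. With 164 pairs of 66 reactions of this class counted, the median size of a barrier's move is 2.3 kcal/mol, that of a gap's move 0.3 kcal/mol; 0.5 kcal/mol or less is the move of eight gaps in ten; where the gap is called at B3LYP/def2-SVP, in 94 pairs, the order holds at B3LYP-D3(BJ)/def2-SVP in 88, turns in 1 and is too close to call in 5; the count takes in this pair too. When a further pair of the class is taken up, the gap at B3LYP-D3(BJ)/def2-SVP is usually found within 0.5 kcal/mol of the gap at B3LYP/def2-SVP; against a gap's 0.3 kcal/mol, a barrier's own median move is 2.3 kcal/mol: twice as much or more; these numbers are on the change of level alone, not on how true either level is. The gap of this pair moves by 0.3 kcal/mol, which lies within the 0.5 kcal/mol that covers eight cases of ten; the 4-fluorophenyl member has the lower barrier at B3LYP/def2-SVP and at B3LYP-D3(BJ)/def2-SVP alike: the order holds.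

How often such an estimate holds was counted on some computed cases of the class; for further cases it may hold less often.

Outside that comparison, on the same geometries, the more reliable ωB97M-V/def2-TZVP gives barriers of 25.2 kcal/mol for the 4-fluorophenyl member and 26.9 kcal/mol for the cyclobutyl member.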